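In `C/[CH:9]=[N+:5](/C)[O-:8]`, C9 carries a methyl group and a hydrogen and is double-bonded to N5, which bears O8 and a methyl group of its own. In the lactone `O=C1OC[CH:2]=[CH:7]1`, C7 sits next to the carbonyl carbon and C2 next to the ring methylene. The second member carries a cyclopropyl group on C9 in place of the methyl group, as in `C/[N+:5]([O-:8])=[CH:9]/C1CC1`. The methyl member runs as `C/[CH:9]=[N+:5](/C)[O-:8].O=C1OC[CH:2]=[CH:7]1>>C[C@@H:9]1[N:5](C)[O:8][C@@H:7]2C(=O)OC[C@H:2]12`. C9-C2 forms and O8-C7 forms, closing a ring of five atoms with N5. C9-N5 drops to a single bond and C2-C7 drops to a single bond. The varied group stands on an atom that gains a bond.

The forecaster reasoned that the ester carbonyl would pull electron density out of the double bond and that the nitrone would act as the electron-rich partner. A cyclopropyl ring on C9 would then donate more strongly than a methyl group. The forecaster reasoned that the bent bonds of the ring would conjugate with the adjacent unsaturated system. That donation should raise the filled orbital of the nitrone and narrow the gap to the empty orbital of the lactone. Partial positive character at C9 should also find support in the ring. Part of the donation would already be present in the separated nitrone, and the forecaster judged that this would dampen the gain. The forecaster expected the cyclopropyl member to have the lower barrier and it guessed the size of the gap.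

The setting, unless another is named: electronic energy, ωB97M-V/def2-TZVP//B3LYP-D3(BJ)/def2-SVP, the gas phase, with a barrier measured from the separated molecules. For the order of the two barriers in the calculation, the blind forecast that the cyclopropyl member would have the lower barrier holds: the barrier in electronic energy above the separated molecules at ωB97M-V/def2-TZVP//B3LYP-D3(BJ)/def2-SVP in the gas phase for the cyclopropyl member, 15.3 kcal/mol, is lower than that for the methyl member, 17.3 kcal/mol. The blind forecast of 1.5 kcal/mol for the gap by which the cyclopropyl member would lie below the other, both barriers taken in electronic energy above the separated molecules at ωB97M-V/def2-TZVP//B3LYP-D3(BJ)/def2-SVP in the gas phase, came out 0.5 kcal/mol too small, which counts as a hit. Going from the methyl group to the cyclopropyl group on C9, the barrier in electronic energy above the separated molecules at ωB97M-V/def2-TZVP//B3LYP-D3(BJ)/def2-SVP in the gas phase of the cyclopropyl member lies 2.0 kcal/mol below that of the methyl member.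

Bond orders are Wiberg bond orders in the IAO basis, at B3LYP-D3(BJ)/def2-SVP. Both members reach an exo transition state. The bond to ask about is C9-C2, on the atom that bears the varied group, and then comes O8-C7. At these two bonds, the two members are about the same in the C9-C2 distance, the O8-C7 distance, the mean share of their change in bond order that the two forming bonds have made and the synchronicity, all at the transition state. Along the path, the transition state is central in both members. With the ring closed the step ends, and there the reaction energy in electronic energy between the separate, relaxed molecules of the two sides at ωB97M-V/def2-TZVP//B3LYP-D3(BJ)/def2-SVP in the gas phase for the cyclopropyl member, -28.7 kcal/mol, is lower than that for the methyl member, -27.0 kcal/mol. For the two barriers with the method of the geometries, the barrier in electronic energy above the separated molecules at B3LYP-D3(BJ)/def2-SVP in the gas phase for the cyclopropyl member, 9.2 kcal/mol, is lower than that for the methyl member, 10.4 kcal/mol.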